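`C[C:9](C)=[N+:7]=[N-:1].C[C:4]#[C:2]CO>>C[C:9]1(C)[N:7]=[N:1][C:2](CO)=[C:4]1C`

`C[C:9](C)=[N+:7]=[N-:1].CC[C:2]#[C:4]C>>CC[C:2]1=[C:4](C)[C:9](C)(C)[N:7]=[N:1]1`

As drawn, from left to right, either reaction is a 1,3-dipolar cycloaddition of a diazo compound to an alkyne.

What stays the same in both reactions is the diazo compound, the set of reacting atoms and the methyl groups around them. In the diazo compound, C9 bears two methyl groups and is doubly bonded to N7, which carries the formal positive charge; N7 is doubly bonded to the terminal N1, which carries the formal negative charge. The partner in each case is an internal alkyne whose triple bond joins C4 and C2, and C4 bears a methyl group. Two bonds form: C9-C4 and N1-C2. C9-N7 drops to a single bond, and C4-C2 drops to a double bond; as drawn, no bond breaks. The one group that differs stands on C2, an atom that gains a bond: the hydroxymethyl member has a hydroxymethyl group there, and the ethyl member has an ethyl group. No bond inside that group changes as drawn. Each product is a five-membered ring of C9, N7, N1, C2 and C4, in which N7 and N1 are doubly bonded, C9 keeps its two methyl groups, C4 its methyl group, and C2 the group that differs.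

The numbers compared are electronic energies in the gas phase; for either member a barrier is the height above the separated molecules; each structure is the one optimised at B3LYP-D3(BJ)/def2-SVP, whatever the level of its energy; gaps of 1.0 kcal/mol or less are left uncalled. At B3LYP-D3(BJ)/def2-SVP one finds a barrier of 9.7 kcal/mol for the hydroxymethyl member and of 12.8 kcal/mol for the ethyl member; the gap is 3.1 kcal/mol, and the lower barrier is the hydroxymethyl member's. The hydroxymethyl member comes to a barrier of 12.4 kcal/mol at B3LYP-D3(BJ)/def2-TZVP, the ethyl member to one of 14.9 kcal/mol; the hydroxymethyl member's is the lower by 2.5 kcal/mol. The change from B3LYP-D3(BJ)/def2-SVP to B3LYP-D3(BJ)/def2-TZVP moves the hydroxymethyl member's barrier by +2.7 kcal/mol and the ethyl member's by +2.1 kcal/mol; with its sign, as the ethyl member's barrier less the hydroxymethyl member's, the gap reads +3.1 kcal/mol and then +2.5 kcal/mol: a move of 0.6 kcal/mol. Over 560 counted pairs, made of 484 reactions of this class, a gap moves by 0.4 kcal/mol in the median where a barrier moves by 2.5 kcal/mol (sizes alone), and by 1.0 kcal/mol or less in eight pairs of ten; of the 403 pairs whose gap is called at B3LYP-D3(BJ)/def2-SVP, the order at B3LYP-D3(BJ)/def2-TZVP is the same in 353, the reverse in 1 and too close to call in 49; this pair is among those counted. Should a further pair of this class come up, the gap at B3LYP-D3(BJ)/def2-TZVP is estimated as the gap at B3LYP-D3(BJ)/def2-SVP, plus or minus 1.0 kcal/mol in eight cases of ten; the barriers themselves move at least twice as far: 2.5 kcal/mol in the median against 0.4 kcal/mol; these numbers are on the change of level alone, not on how true either level is. Worked on this pair: a move of 0.6 kcal/mol, within the allowance of 1.0 kcal/mol; and the order stands: the lower barrier is the hydroxymethyl member's at B3LYP-D3(BJ)/def2-SVP and at B3LYP-D3(BJ)/def2-TZVP.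

How often such an estimate holds was counted on some computed cases of the class; for further cases it may hold less often.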